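Which groups sit at the reacting atoms? Two fluorine atoms stand on one reacting carbon, and a hydrogen and a branched alkyl group stand on the two ends of a triple bond. The reaction as drawn is `[F:8][C:5][F:9].CC(C)C(C)(C)[C:4]#[CH:3]>>CC(C)C(C)(C)[C:4]1=[CH:3][C@@:5]1([F:8])[F:9]`.

As drawn, from left to right, this step is an addition of a singlet carbene to an alkyne (a cyclopropene forms).

What is each molecule? The carbene `[F:8][C:5][F:9]` is a single carbon, C5, bearing F8 and F9. The alkyne `CC(C)C(C)(C)[C:4]#[CH:3]` ends in C3, which carries a hydrogen. Its other alkyne carbon, C4, is joined to a carbon bearing two methyl groups and an isopropyl group. That carbon has four carbon neighbours: C4, the two methyl carbons and the central carbon of the isopropyl group.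

Which bonds change? Two bonds form, C5-C3 and C5-C4. C3-C4 is a triple bond in the alkyne and a double bond in the product.

What does the product look like? The product `CC(C)C(C)(C)[C:4]1=[CH:3][C@@:5]1([F:8])[F:9]` holds a three-membered ring of C3, C4 and C5. C5 has two neighbours in the carbene and four in the product: F8, F9, C3 and C4.

No structure was relaxed in a solvent model: each such model acts on the gas-phase geometries as they are; each barrier stands above the separated molecules; every barrier here is an electronic energy at B3LYP-D3(BJ)/def2-SVP. This step's barrier is 5.5 kcal/mol in the gas phase and 7.0 kcal/mol in a conductor-like polarizable continuum model of acetonitrile; the shift with the change of medium is +1.5 kcal/mol. Looking at all 101 counted steps of this class, the same change of medium shifts the barrier by +1.3 kcal/mol in the median, and by +0.9 kcal/mol to +1.7 kcal/mol in eight of ten; this step, itself counted, lies within that span. If a further step of this class is in question, the barrier in the conductor-like model of acetonitrile is estimated as the one in the gas phase plus 1.3 kcal/mol; that estimate has a margin of 0.4 kcal/mol (so far does the span reach from its median); the margin is on the shift alone, not on how true the continuum model is. Carried out on this step, the rule gives 5.5 kcal/mol plus 1.3 kcal/mol, that is 6.8 kcal/mol; computed in the conductor-like model of acetonitrile, the barrier is 7.0 kcal/mol, a distance of 0.2 kcal/mol, inside the margin; the barrier in the gas phase, left as it is, lies 1.5 kcal/mol from the value computed in the conductor-like model of acetonitrile.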